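`Fc1cc(F)cc(C[S:2][O:4][CH2:5][C:1]#[CH:9])c1`

The bond to be made is C9-S2 and the bond to be broken is C5-O4 in the reaction `Fc1cc(F)cc(C[S:2][O:4][CH2:5][C:1]#[CH:9])c1>>Fc1cc(F)cc(C[S@:2]([CH:9]=[C:1]=[CH2:5])=[O:4])c1`. As drawn, from left to right, this step is a [2,3]-sigmatropic rearrangement of a propargylic sulfenate to an allenyl sulfoxide.

The reactant is open-chain in its reacting part and is drawn without formal charges, with a single bond between S2 and O4. S2 carries two substituents: O4 and a benzylic methylene group. That methylene group stands on a phenyl ring with two fluorine atoms, each meta to it. O4 carries the propargylic chain. C5 is a methylene carbon with two hydrogens, and it is bonded to C1, which has no hydrogen. C1 is joined by a triple bond to C9, the terminal alkyne carbon, which bears one hydrogen. Along the chain from S2 to C9 stand three atoms: O4, C5 and C1. At the saddle point the reacting atoms S2, O4, C5, C1 and C9 form a ring of five atoms. The benzylic methylene group and the fluorinated ring have no bond on the list of changes.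

In the product, also drawn without formal charges, the new C9-S2 bond links sulfur to the allene unit. C5-O4 is lost, and O4 is bonded to S2 alone, through a bond that rises to a double bond. C1-C5 rises to a double bond, and C9-C1 is now a double bond in place of the triple bond. C1 is the central allene carbon, C5 a terminal methylene carbon, and C9 bears one hydrogen and S2. S2 now bears O4, C9 and the benzylic methylene group, and it is drawn with one defined configuration.

Counted from the reactant at its lowest located minimum: electronic energies, gas phase, geometries from B3LYP-D3(BJ)/def2-SVP throughout. 22.0 kcal/mol at B3LYP-D3(BJ)/def2-SVP, 17.5 kcal/mol at B3LYP-D3(BJ)/def2-TZVP: this step's barrier moves by -4.5 kcal/mol between the two. The 42 steps of its class computed alike show -5.3 kcal/mol in the median for that change, eight of ten between -6.0 kcal/mol and -4.3 kcal/mol: this step lies inside that span. A next step of this class computed alike: its barrier at B3LYP-D3(BJ)/def2-SVP plus the class's median, give or take 1.0 kcal/mol, is what to expect at B3LYP-D3(BJ)/def2-TZVP: it held in eight of ten or more of these steps. On this step itself 22.0 kcal/mol with the median added gives 16.7 kcal/mol, 0.8 kcal/mol from the 17.5 kcal/mol at B3LYP-D3(BJ)/def2-TZVP: within that allowance; without the median added the miss is 4.5 kcal/mol; this step is one of the 42 steps counted.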